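When this fluorinated diene meets this aldehyde, which atoms join to which, and how high is each barrier?

Start with the drawings. The diene is `F[C:9]([CH:4]=[CH2:6])=[CH2:8]`, and its fluorine sits on C9. C9 also carries the methylene end C8 and is joined to C4, and C4 is double-bonded to the second methylene end, C6. The aldehyde is `c1cc(C[CH:5]=[O:2])ccn1`: C5 is double-bonded to O2 and carries a methylene group that leads to a pyridine ring. C8 stands directly on the fluorine-bearing carbon, and C6 stands on C4.

The two ends of the diene can take the two ends of the carbonyl group in two ways. On the para paths, C6-C5 and C8-O2 form, and the product is `F[C:9]1=[CH:4][CH2:6][C@@H:5](Cc2ccncc2)[O:2][CH2:8]1`. On the meta paths, C8-C5 and C6-O2 form, and the product is `F[C:9]1=[CH:4][CH2:6][O:2][C@H:5](Cc2ccncc2)[CH2:8]1` on the endo path and `F[C:9]1=[CH:4][CH2:6][O:2][C@@H:5](Cc2ccncc2)[CH2:8]1` on the exo path. These two drawings are mirror images, and each meta path gives both enantiomers. On each path C5-O2, C4-C6 and C8-C9 drop to single bonds and C4-C9 rises to a double bond. Each pairing goes by two names, endo and exo, and at the transition state the reacting atoms form a ring of six atoms.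

What might one reason from the structures alone? The forecaster reasoned that fluorine would feed lone-pair density into the diene and concentrate its highest occupied orbital on the neighbouring end, C8. It reasoned that C5 would carry the largest coefficient of the empty orbital of the aldehyde. The forecaster expected that the best orbital match would pair C8 with C5 and leave O2 to close on C6. The para pairing should then be a mismatch. The forecaster thought that the flat pyridine ring could lie over the diene in the endo approach and gain attractive contact. The forecaster judged that endo would edge out exo within each pairing and that the meta-para choice would outweigh the endo-exo choice.

The setting, unless another is named: electronic energy, ωB97M-V/def2-TZVP//B3LYP-D3(BJ)/def2-SVP, the gas phase, with a barrier measured from the separated molecules. The blind forecast that the barriers would rise in the order the endo meta path, the exo meta path, the endo para path and the exo para path holds as far as the calculation tells them apart: in rising order of the barrier in electronic energy above the separated molecules at ωB97M-V/def2-TZVP//B3LYP-D3(BJ)/def2-SVP in the gas phase: the endo meta path, 22.0 kcal/mol, and the exo meta path, 22.8 kcal/mol, about the same; the endo para path, 27.3 kcal/mol, and the exo para path, 27.8 kcal/mol, about the same.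

Take the two pairings next. The barrier in electronic energy above the separated molecules at ωB97M-V/def2-TZVP//B3LYP-D3(BJ)/def2-SVP in the gas phase of the endo meta path lies 5.3 kcal/mol below that of the endo para path. Across the diagonal of the four, the barrier in electronic energy above the separated molecules at ωB97M-V/def2-TZVP//B3LYP-D3(BJ)/def2-SVP in the gas phase of the exo para path lies 5.8 kcal/mol above that of the endo meta path. Inside the meta pair, the barrier in electronic energy above the separated molecules at ωB97M-V/def2-TZVP//B3LYP-D3(BJ)/def2-SVP in the gas phase of the endo meta path and that of the exo meta path lie 0.8 kcal/mol apart, which counts as about the same. The endo meta path and the exo meta path lie too close to name a winner.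

What do the transition states look like? Charges are IAO charges and bond orders are Wiberg bond orders in the IAO basis, at B3LYP-D3(BJ)/def2-SVP. The transition state is central in all four paths.

How far have the new bonds come? The two forming bonds have made 42% of their change in bond order on average at the transition state of the endo meta path, and the two forming bonds have made 42% of their change in bond order on average at the transition state of the exo meta path. In the para pair, the two forming bonds have made 43% of their change in bond order on average at the transition state of the endo para path, and the two forming bonds have made 43% of their change in bond order on average at the transition state of the exo para path.

How evenly do the two bonds share that change? The meta pair shows a synchronicity of 0.86 at the transition state of the endo meta path and a synchronicity of 0.81 at the transition state of the exo meta path. The para pair shows a synchronicity of 0.86 at the transition state of the endo para path and a synchronicity of 0.86 at the transition state of the exo para path. At the transition state of the exo meta path, C6-O2 is less advanced than C8-C5.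

Now look at the charges on the diene ends. The endo meta saddle point carries a charge of -0.34 e on C8 at the transition state of the endo meta path and a charge of -0.12 e on C6. The endo para saddle point carries a charge of -0.28 e on C6 at the transition state of the endo para path and a charge of -0.18 e on C8. On the carbonyl group, the calculation has a charge of 0.18 e on C5 at the transition state of the endo meta path and a charge of -0.45 e on O2. Its endo para partner has a charge of 0.17 e on C5 at the transition state of the endo para path and a charge of -0.44 e on O2.

Now the products. In rising order of the reaction energy in electronic energy between the separate, relaxed molecules of the two sides at ωB97M-V/def2-TZVP//B3LYP-D3(BJ)/def2-SVP in the gas phase: the endo meta path, -29.0 kcal/mol, and the exo meta path, -29.0 kcal/mol, about the same; the endo para path, -27.5 kcal/mol, and the exo para path, -27.5 kcal/mol, about the same.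

Does the reaction energy go along with the barrier here?

Among the four paths, in every pair that differs in both, the lower barrier in electronic energy above the separated molecules at ωB97M-V/def2-TZVP//B3LYP-D3(BJ)/def2-SVP in the gas phase goes with the lower reaction energy between the separate, relaxed molecules of the two sides.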